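The forecaster thought at once of two double bonds closing on each other across four centres, within one molecule. What can be read off the drawing before any number is asked for? The starting material is `CC(=O)ON=C(N)N`, written with labels as `C[C:9](O[N:5]=[C:8](N)N)=[O:6]`. The carbonyl carbon C9 carries a methyl group, the carbonyl oxygen O6 and the ester oxygen. That ester oxygen is bonded to N5, and N5 is doubly bonded to C8, which bears two amino groups. In the product `C[C@:9]12O[N:5]1[C:8](N)(N)[O:6]2` two new bonds stand: C9-N5 forms and C8-O6 forms. C9-O6 drops to a single bond, and C8-N5 drops to a single bond. The four reacting atoms make a ring of four, and C9, N5 and the ester oxygen make a ring of three, so the product is bicyclic.

What would have to be known to place a barrier? The forecaster reasoned that two small rings replace two double bonds, so the step should cost a great deal of energy. It reasoned that a closure of two double bonds across four centres should be electronically disfavoured, and that the barrier should therefore stand above that of ordinary additions. On the look of the transition state, the forecaster argued that a costly product should leave its mark, so the transition state was expected to be late, with both new bonds already partly made.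

Which of the two bonds would be the tighter one? The forecaster reasoned that N5 has a lone pair and that C9 should be the readiest carbon to accept it. It thought that O6 would be a weak attacker and that C8 would be a reluctant target between its two amino groups. The forecaster argued that C9 and N5 already hang on the same ester oxygen, whereas C8 and O6 would have to travel from a greater separation. At the transition state C9-N5 was expected to be the shorter contact of the two.

Now the questions can be put to the calculation one at a time. Where do the two contacts stand at the saddle point? The calculation gives C9-N5 at 1.46 Å and C8-O6 at 1.87 Å at the transition state. To what values do they settle? The path ends with a C9-N5 distance of 1.43 Å at the product end of the path and a C8-O6 distance of 1.49 Å.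

Distances alone do not say how much bonding there is, and a convention is needed here: charges are IAO charges and bond orders are Wiberg bond orders in the IAO basis, at B3LYP-D3(BJ)/def2-SVP. By that count, the bond order of C9-N5 at the transition state, 0.85, is larger than that of C8-O6, 0.42. How far along is each? C9-N5 has made 91% of its change in bond order at the transition state, while C8-O6 has made 50% of its change in bond order. Is there a pause between them? In the calculation along the path the bonds change in one stage, and along the path C8-O6 lags behind C9-N5. Which motion carries the molecule over the top? The saddle point has a single imaginary frequency of 345i cm-1, and C8-O6 makes up 98% of the stretching of the two forming bonds in the imaginary mode.

How high is the climb, and counted from where? The convention comes before the number: the level is ωB97M-V/def2-TZVP//B3LYP-D3(BJ)/def2-SVP in the gas phase and the energies are given in electronic energy, unless something else is named; a barrier is counted from the minimum at the reactant end of the path. The calculation gives a 49.1 kcal/mol barrier in electronic energy above the minimum at the reactant end of the path at ωB97M-V/def2-TZVP//B3LYP-D3(BJ)/def2-SVP in the gas phase. What lies on the other side? The calculation gives a reaction energy of 42.6 kcal/mol in electronic energy between the minima at the two ends of the path at ωB97M-V/def2-TZVP//B3LYP-D3(BJ)/def2-SVP in the gas phase.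

The items can then be taken in turn. On the height: the blind forecast of 55.0 kcal/mol for the barrier in electronic energy above the minimum at the reactant end of the path at ωB97M-V/def2-TZVP//B3LYP-D3(BJ)/def2-SVP in the gas phase came out 5.9 kcal/mol too high. On the place of the saddle point along the path: the blind forecast that the transition state would be late holds: the transition state is late. On the nitrogen-carbon contact: the blind forecast of 1.72 Å for C9-N5 at the transition state came out 0.26 Å too long. On the oxygen-carbon contact: the forecast of 1.90 Å for C8-O6 came out 0.03 Å too long, which counts as a hit.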